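Seeing the structures, a forecaster would look at once at the chlorine-bearing ring carbon between the two nitrogens. The reaction as drawn is `[Cl:1][c:9]1n(c2c(n1)c(Cl)c(c(c2)Cl)Cl)[C@H]1[C@@H]([C@@H]([C@H](O1)COC(C)=O)OC(C)=O)OC(=O)C.C1[NH:7]CCC1>>O=C(O[C@H]1[C@H]([C@@H](O[C@@H]1COC(C)=O)n1c2cc(Cl)c(c(c2n[c:9]1[NH+:7]1CCCC1)Cl)Cl)OC(C)=O)C.[Cl-:1]`. The drawing shows an attack of a neutral amine at a chlorine-bearing heteroaryl carbon. The labelled carbon C9 stands in a five-membered ring with two nitrogens as neighbours, and one of those nitrogens bears the sugar ring with its three acetate ester groups. The fused six-membered ring carries three further chlorine atoms. In the step, C9-N7 forms and C9-Cl1 breaks; the product has a formal positive charge on N7, and Cl1 appears as chloride.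

The forecaster reasoned that C9 would be an amidine-like carbon whose ring imine nitrogen could accept negative charge. It argued that the three ring chlorines would help stabilise that charge and would make the ring an activated electrophile. The forecaster judged the main difficulty to be the charge that two neutral molecules would have to separate. It expected no comfortable addition intermediate, and it pictured nitrogen attack and chloride loss as coupled in one nearly concerted event. The forecaster expected a fairly advanced transition state. C9-N7 should be largely formed there, though longer than a normal single bond to an ammonium nitrogen. C9-Cl1 should be stretched well beyond its normal length, because chloride would have to begin leaving before the adduct gained any stability. Bringing two species together should also carry an entropy penalty, and the forecaster reasoned that this penalty would add to the electronic barrier.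

Both energies and geometries were taken from a neural network potential, OrbMol v2. For the calculation, values are gas-phase free energy (low modes after Grimme, 1 atm and 298 K), measured from the separated molecules, where nothing else is named. Likewise, charges and Wiberg bond orders are from GFN2-xTB. The step comes out with a barrier of 24.2 kcal/mol. The blind guess of 36.0 kcal/mol for the barrier was 11.8 kcal/mol too high. The path was traced from one starting conformer.

The bond that forms, C9-N7, comes next. The optimised structures give a C9-N7 distance of 1.43 Å at the product end of the path and a C9-N7 distance of 1.78 Å in the transition state. The guess of 1.70 Å for C9-N7 ended up 0.08 Å too short. The same structure carries a bond order of 0.53 for C9-N7. Between the two reacting molecules, the pyrrolidine has given up charge at the transition state, and the substrate has taken up charge at the saddle point.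

The bond that breaks is C9-Cl1. The saddle point has a bond order of 0.86 for C9-Cl1 in the transition structure. Computed geometries put this bond at a C9-Cl1 distance of 1.70 Å at the reactant end of the path and a C9-Cl1 distance of 1.83 Å in the transition structure. The forecast of 2.25 Å for C9-Cl1 came out 0.42 Å too long. The potential stands in for ωB97M-V in def2-TZVPD. To agree with DFT on similar steps, the energy of the saddle point was lowered by three tenths of a kcal/mol.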